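Two bonds have to be made and none broken outright in `[N-:7]=[N+:4]=[O:9].CC(C)(C)O/[CH:2]=[CH:8]\C>>CC(C)(C)O[C@@H:2]1[O:9][N:4]=[N:7][C@@H:8]1C`: O9-C2 and N7-C8. The step drawn here, read from left to right, is a 1,3-dipolar cycloaddition of nitrous oxide to an alkene. Nitrous oxide is a chain of three atoms, N7, N4 and O9, drawn with a formal negative charge on the end nitrogen N7 and a formal positive charge on the central nitrogen N4. O9, at the other end of the chain, carries no formal charge and is joined to N4 by a double bond. The other partner has its double bond between C2 and C8. C2 carries one hydrogen and the oxygen of a tert-butoxy group; C8 carries one hydrogen and a methyl group. As drawn, the tert-butoxy and methyl groups stand on the same side of that double bond. O9-N4 drops to a single bond, and so does C2-C8. The product is a neutral five-membered ring of C2, O9, N4, N7 and C8. In it, C2 carries two oxygens, C8 carries a nitrogen and the methyl group, and both carbons are stereocentres. Every barrier is taken from the separated molecules; no structure was relaxed in a solvent model: each such model acts on the gas-phase geometries as they are; barriers are told in electronic energy, at B3LYP-D3(BJ)/def2-SVP. For this step the calculation gives a barrier of 18.8 kcal/mol in a conductor-like polarizable continuum model of acetonitrile and of 17.2 kcal/mol in the SMD (solvation model based on density) continuum model of acetonitrile: a change of -1.6 kcal/mol. Looking at all 284 counted steps of this class, the median shift of the barrier is -1.5 kcal/mol; eight of ten lie between -1.9 kcal/mol and -1.2 kcal/mol; this step, itself counted, lies within that span. When a further step of the class is taken up, to get the barrier in the SMD model of acetonitrile, take 1.5 kcal/mol off the one in the conductor-like model of acetonitrile; the margin that goes with the estimate is 0.4 kcal/mol (so far does the span reach from its median); that margin is on the change of model alone. For the step at hand, 18.8 kcal/mol less 1.5 kcal/mol gives 17.3 kcal/mol, and the calculation in the SMD model of acetonitrile has 17.2 kcal/mol, so that 0.1 kcal/mol lies between the two, inside the margin; without the 1.5 kcal/mol of the rule the gap is 1.6 kcal/mol.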